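`CC(C)(C)O/[C:9](=[CH:1]/[CH:2]=[N:7]/C)[CH3:8]`

Read the drawing first. C9 carries three groups: a tert-butoxy group through oxygen, the methyl carbon C8, and C1, to which it is doubled. C1 is joined to C2, C2 is doubled to N7, and N7 bears a methyl group of its own. H8 sits on C8. The reaction as drawn is `CC(C)(C)O/[C:9](=[CH:1]/[CH:2]=[N:7]/C)[CH3:8]>>CC(C)(C)O[C:9](/[CH:1]=[CH:2]\[NH:7]C)=[CH2:8]`. As drawn, from left to right, this step is a [1,5] sigmatropic shift of hydrogen from a methyl group, cis to the imine carbon and facing the lone pair of nitrogen, to the nitrogen of a 1-azadiene, giving a dienamine.

Which bonds must change? H8-N7 forms and H8-C8 breaks. C8-C9 rises to a double bond, C9-C1 drops to a single bond, C1-C2 rises to a double bond and C2-N7 drops to a single bond.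

What might one expect from the structures alone? The forecaster reasoned that H8 would cross in one cyclic transition state. It expected no intermediate and no second stage. The forecaster argued that H8-C8 and H8-N7 would change as one coupled motion. It judged that the step would give up a double bond bearing oxygen for a terminal methylene and would leave the product above the reactant. The forecaster concluded that the transition state should therefore be late, with H8 already well transferred. It reasoned that breaking a carbon-hydrogen bond of a methyl group would be costly and would weigh on the barrier.

Each of these claims needs testing. Here the level is B3LYP-D3(BJ)/def2-SVP in the gas phase, energies are told in electronic energy and a barrier is measured from the minimum at the reactant end of the path, save where something else is named. Charges are IAO charges and bond orders are Wiberg bond orders in the IAO basis.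

Where on the path does the saddle point lie? The transition state comes at 47% of the stretch of the path in which the bonds change. What does it cost to reach it? The calculation gives a barrier of 28.3 kcal/mol above the minimum at the reactant end of the path, in electronic energy at ωB97M-V/def2-TZVP//B3LYP-D3(BJ)/def2-SVP in the gas phase. Beside that stands a barrier of 24.7 kcal/mol above the minimum at the reactant end of the path, in electronic energy at B3LYP-D3(BJ)/def2-SVP in the gas phase. The blind forecast of 32.0 kcal/mol for the barrier in electronic energy above the minimum at the reactant end of the path at B3LYP-D3(BJ)/def2-SVP in the gas phase was 7.3 kcal/mol too high.

Do its bonds place this saddle point toward either end? The blind forecast that the transition state would be late does not hold: early or late is judged here by the bond orders: on average the two forming and breaking bonds have come 54% of their way at the transition state (early under 40%, late over 60%), which makes it central; the place on the way, in per cent of the stretch, is a second measure. Does anything interrupt the path, a second crest or a stop on the way? The blind forecast that the path would run in one stage holds: the path runs in one stage. In what sequence do H8-C8 and H8-N7 change? The forecast that the two bonds would change together along the path is left without a verdict here.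

Now follow H8 along the path. Where does it stand between C8 and N7 at the next point? The point at 50% of the stretch of the path in which the bonds change has an electronic energy at B3LYP-D3(BJ)/def2-SVP in the gas phase of 24.4 kcal/mol above the minimum at the reactant end of the path, with 1.25 Å for H8-N7 (bond order 0.52), 1.47 Å for H8-C8 (0.37). And H8-C8, is anything left of it toward the close of the stretch? The point at 99% of that stretch has an energy of 11.4 kcal/mol, with 1.02 Å for H8-N7 (bond order 0.83), 1.97 Å for H8-C8 (0.05). The point at 99% of that stretch is not the path's end: its energy stands 6.6 kcal/mol above the minimum at the product end of the path. The step comes with a reaction energy of 4.8 kcal/mol between the minima at the two ends of the path, in electronic energy at B3LYP-D3(BJ)/def2-SVP in the gas phase.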